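The forecaster saw the drawn structures and the bonds that change, and it saw no number of the calculation. It had no energy, length, charge or bond order to work from. The step as drawn is `c1c(nc(C(=O)OC)cc1)-c1nc2c(cc1)ccc([c:5]2[O-:6])Br.C([CH2:1][Br:2])=C>>C=C[CH2:1][O:6][c:5]1c(Br)ccc2c1nc(-c1nc(C(=O)OC)ccc1)cc2.[Br-:2]`. As drawn, the step is a halide displacement at carbon by an aryloxide. O6 bears the formal negative charge and is bonded to the ring carbon C5, and C1 is the methylene carbon of the allyl bromide, bonded to Br2. O6-C1 forms and C1-Br2 breaks.

The forecaster pictured O6 attacking C1 from the back as bromide left. The forecaster reasoned that O6 should be a weak nucleophile for an anion, because its charge should spread into the quinoline ring system. It argued that the ring nitrogen and the pyridine ester group should withdraw further density. It thought the ortho bromine should withdraw density as well. The forecaster judged that these effects should raise the barrier. It expected the allylic carbon to be a favourable centre, because the adjacent vinyl group should overlap with the bonds that change. Bromide was thought to be a good leaving group. The forecaster concluded with one figure for the barrier. It reasoned that exchanging a delocalised aryloxide for bromide should give a reaction only modestly exothermic, so that the transition state should be fairly central. It expected C1-Br2 to be stretched and O6-C1 to remain long, and it put a figure on each.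

The origin of structures and energies is OrbMol v2 (a neural network potential). Gas-phase free energy (1 atm, 298 K, Grimme's treatment of low modes) is meant, measured from the partners' complex, save where noted. The climb to the saddle point comes out as a barrier of 14.8 kcal/mol. The blind guess of 14.0 kcal/mol for the barrier ended up 0.8 kcal/mol too low. The path started from one starting conformer.

The electronic picture of the saddle point comes next, and here Wiberg bond orders and charges come from GFN2-xTB. Between the two reacting molecules, the substrate has given up charge at the transition state, and the allyl bromide has taken up charge at the transition state. The computed structure shows a bond order of 0.25 for O6-C1 at the saddle point, a bond order of 0.49 for C1-Br2 and a bond order of 1.41 for C5-O6.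

The lengths of the two bonds marked as forming and breaking remain. The reactant has a C1-Br2 separation of 1.98 Å at the path's reactant end, and the saddle point has C1-Br2 at 2.48 Å in the transition state. The guess of 2.33 Å for C1-Br2 was 0.15 Å too short. On the oxygen side, the product has O6-C1 at 1.46 Å at the product end, and the saddle point has O6-C1 at 2.08 Å at the transition state. The guess of 2.03 Å for O6-C1 came out 0.05 Å too short. The potential was built to copy ωB97M-V with def2-TZVPD.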